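`Br[c:6]1[cH:9][cH:5]o[cH:4]1.N#CC/[N:2]=[CH:1]/c1ccccc1`

Let us begin with the ring of six atoms in which the bonds change: C4, C6, C9, C5, N2 and C1, as labelled in `Br[c:6]1[cH:9][cH:5]o[cH:4]1.N#CC/[N:2]=[CH:1]/c1ccccc1>>N#CC[N:2]1[C@H:5]2O[C@H:4]([C:6](Br)=[CH:9]2)[C@@H:1]1c1ccccc1`. As drawn, from left to right, this step is a hetero-Diels-Alder reaction of a diene with a heterodienophile. On the left, C4 and C5 are the two carbons bonded to the ring oxygen, C6 carries the bromine, and C9 stands between C6 and C5. In the partner, N2 is doubly bonded to C1, C1 carries the phenyl group, and N2 carries the cyanomethyl group. Two bonds form, C4-C1 and C5-N2. C1-N2, C4-C6 and C5-C9 drop to single bonds, and C6-C9 rises to a double bond. In the product, the oxygen bridges C4 and C5. The transition state is endo, with phenyl as the reference group.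

How high is that saddle point? And when we say barrier, which number do we mean? Let us agree that energies are given in electronic energy at ωB97M-V/def2-TZVP//B3LYP-D3(BJ)/def2-SVP in the gas phase and a barrier is counted from the separated molecules, unless something else is named. The calculation gives a 28.7 kcal/mol barrier at ωB97M-V/def2-TZVP//B3LYP-D3(BJ)/def2-SVP in the gas phase, in electronic energy, above the separated molecules.

Now we keep the saddle point and walk through the kinds of energy. With zero-point energy we write a 29.7 kcal/mol barrier at ωB97M-V/def2-TZVP//B3LYP-D3(BJ)/def2-SVP in the gas phase, in electronic energy with zero-point energy, above the separated molecules. In enthalpy we write a 29.1 kcal/mol barrier at ωB97M-V/def2-TZVP//B3LYP-D3(BJ)/def2-SVP in the gas phase, in enthalpy, above the separated molecules. The free energy of activation is the difference in free energy between the transition state and the reactants in their chosen standard state. The harmonic treatment brings us to a 44.0 kcal/mol barrier at ωB97M-V/def2-TZVP//B3LYP-D3(BJ)/def2-SVP in the gas phase, in free energy (harmonic, 1 atm), above the separated molecules. Treating the low modes separately, we have a 44.7 kcal/mol barrier at ωB97M-V/def2-TZVP//B3LYP-D3(BJ)/def2-SVP in the gas phase, in free energy (low modes after Grimme, 1 atm), above the separated molecules. Next comes the standard state, and the harmonic treatment returns with a 42.1 kcal/mol barrier at ωB97M-V/def2-TZVP//B3LYP-D3(BJ)/def2-SVP in the gas phase, in free energy (harmonic, 1 M), above the separated molecules. Combining the low-mode treatment with that standard state, we arrive at a 42.8 kcal/mol barrier at ωB97M-V/def2-TZVP//B3LYP-D3(BJ)/def2-SVP in the gas phase, in free energy (low modes after Grimme, 1 M), above the separated molecules.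

What happens when we hold the geometries and change the level? Side by side, the barrier in electronic energy above the separated molecules in the gas phase, always with the saddle point and the minima on both sides as optimised at B3LYP-D3(BJ)/def2-SVP, comes to 24.8 kcal/mol at B3LYP-D3(BJ)/def2-SVP, 30.1 kcal/mol at B3LYP-D3(BJ)/def2-TZVP, 27.0 kcal/mol at ωB97X-D/def2-SVP and 28.7 kcal/mol at ωB97M-V/def2-TZVP. Taking the shifts one at a time, set against B3LYP-D3(BJ)/def2-SVP, B3LYP-D3(BJ)/def2-TZVP//B3LYP-D3(BJ)/def2-SVP raises the barrier, counted from the separated molecules, by 5.3 kcal/mol; both barriers are in electronic energy in the gas phase. In the same way, set against B3LYP-D3(BJ)/def2-SVP, ωB97X-D/def2-SVP//B3LYP-D3(BJ)/def2-SVP raises the barrier, counted from the separated molecules, by 2.2 kcal/mol; both barriers are in electronic energy in the gas phase.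

Last comes the medium, with two continuum models for each of two solvents. Taking them in turn, at B3LYP-D3(BJ)/def2-SVP, in electronic energy, a conductor-like polarizable continuum model of acetonitrile in place of the gas phase moves the barrier, counted from the separated molecules, by 0.0 kcal/mol: the two values count as about the same. Next, at B3LYP-D3(BJ)/def2-SVP, in electronic energy, the SMD (solvation model based on density) continuum model of acetonitrile in place of the gas phase moves the barrier, counted from the separated molecules, by 0.1 kcal/mol: the two values count as about the same. Then, at B3LYP-D3(BJ)/def2-SVP, in electronic energy, a conductor-like polarizable continuum model of toluene in place of the gas phase moves the barrier, counted from the separated molecules, by 0.0 kcal/mol: the two values count as about the same. Finally, at B3LYP-D3(BJ)/def2-SVP, in electronic energy, the SMD (solvation model based on density) continuum model of toluene in place of the gas phase moves the barrier, counted from the separated molecules, by 0.8 kcal/mol: the two values count as about the same.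

Where does the step lead? The step has a reaction energy of 10.1 kcal/mol at B3LYP-D3(BJ)/def2-SVP in the gas phase, in electronic energy, between the minima at the two ends of the path. It also has a reaction energy of 4.4 kcal/mol at ωB97M-V/def2-TZVP//B3LYP-D3(BJ)/def2-SVP in the gas phase, in electronic energy, between the minima at the two ends of the path.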